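Which bonds have to be made and broken in `Fc1ccc([N:1]=[N+:9]=[N-:8])cc1.c1coc([C:6]#[CH:4])n1>>Fc1ccc(-[n:1]2[n:9][n:8][cH:4][c:6]2-c2ncco2)cc1`? Two bonds form, N1-C6 and N8-C4, and none breaks. N1 is the azide nitrogen that carries the fluorinated aryl ring, and N8 is the far end of the chain, with N9 between them. C6 carries the ring of oxygen and nitrogen, and C4 carries the hydrogen. The bond C6-C4 is drawn triple on the left, N9-N8 is drawn double on the left, and both stand inside the new ring on the right. That new ring has five members: three nitrogens and two carbons.

The step drawn here, read from left to right, is a 1,3-dipolar cycloaddition of an azide to an alkyne.

A sceptic wants to know what stands behind any barrier for this step. The saddle point and the minima on both sides were optimised at B3LYP-D3(BJ)/def2-SVP, and every other level here is a single point on those geometries. How high is the saddle point at the geometry's own level? How far does that number differ from level to level? And what of the reaction energy?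

Here the level is B3LYP-D3(BJ)/def2-SVP in the gas phase, energies are told in electronic energy and a barrier is measured from the separated molecules, save where something else is named. The climb to the saddle point comes out as a 12.2 kcal/mol barrier at B3LYP-D3(BJ)/def2-SVP in the gas phase, in electronic energy, above the separated molecules.

What does a second level make of that saddle point? The first single point brings an 18.1 kcal/mol barrier at M06-2X/6-311+G(d,p)//B3LYP-D3(BJ)/def2-SVP in the gas phase, in electronic energy, above the separated molecules. What happens when the basis set is exchanged? The answer from the same functional is a 21.1 kcal/mol barrier at M06-2X/def2-TZVP//B3LYP-D3(BJ)/def2-SVP in the gas phase, in electronic energy, above the separated molecules. What does another functional give on that basis set? This single point brings an 18.1 kcal/mol barrier at ωB97M-V/def2-TZVP//B3LYP-D3(BJ)/def2-SVP in the gas phase, in electronic energy, above the separated molecules. One level remains to be asked, and it delivers a 16.3 kcal/mol barrier at ωB97X-D/def2-SVP//B3LYP-D3(BJ)/def2-SVP in the gas phase, in electronic energy, above the separated molecules.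

The far end of the path needs its own check, with the ring closed and both new bonds in place. The geometry's own level assigns a -72.7 kcal/mol reaction energy at B3LYP-D3(BJ)/def2-SVP in the gas phase, in electronic energy, between the separate, relaxed molecules of the two sides. The first single point assigns a -72.4 kcal/mol reaction energy at M06-2X/6-311+G(d,p)//B3LYP-D3(BJ)/def2-SVP in the gas phase, in electronic energy, between the separate, relaxed molecules of the two sides. Its partner with the other basis set assigns a -69.5 kcal/mol reaction energy at M06-2X/def2-TZVP//B3LYP-D3(BJ)/def2-SVP in the gas phase, in electronic energy, between the separate, relaxed molecules of the two sides. The next functional comes with a -73.3 kcal/mol reaction energy at ωB97M-V/def2-TZVP//B3LYP-D3(BJ)/def2-SVP in the gas phase, in electronic energy, between the separate, relaxed molecules of the two sides. The remaining level comes with a -79.5 kcal/mol reaction energy at ωB97X-D/def2-SVP//B3LYP-D3(BJ)/def2-SVP in the gas phase, in electronic energy, between the separate, relaxed molecules of the two sides.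

A careful reader still has to ask what separates each barrier from the one at the geometry's own level, and in which direction. Take the levels in the same order. To begin with, in electronic energy in the gas phase, the change from B3LYP-D3(BJ)/def2-SVP to M06-2X/6-311+G(d,p)//B3LYP-D3(BJ)/def2-SVP raises the barrier, counted from the separated molecules, by 5.9 kcal/mol. For the second single point, in electronic energy in the gas phase, the change from B3LYP-D3(BJ)/def2-SVP to M06-2X/def2-TZVP//B3LYP-D3(BJ)/def2-SVP raises the barrier, counted from the separated molecules, by 8.9 kcal/mol. For the third, in electronic energy in the gas phase, the change from B3LYP-D3(BJ)/def2-SVP to ωB97M-V/def2-TZVP//B3LYP-D3(BJ)/def2-SVP raises the barrier, counted from the separated molecules, by 5.9 kcal/mol. For the fourth, in electronic energy in the gas phase, the change from B3LYP-D3(BJ)/def2-SVP to ωB97X-D/def2-SVP//B3LYP-D3(BJ)/def2-SVP raises the barrier, counted from the separated molecules, by 4.1 kcal/mol.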